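I start with what is drawn. The carbamoylmethyl member is `NC(=O)C[C@H:8]([OH:1])[CH3:3]`. The formamidomethyl member is `O=CNC[C@H:8]([OH:1])[CH3:3]`. In each, C8 carries four things: the hydroxyl oxygen O1, the hydrogen H8, the methyl carbon C3 and a methylene group. The methylene is where the two part ways. In one it leads to the carbonyl carbon of a primary amide. In the other it leads to the nitrogen of a formamide. The change sits one atom away from C8, next to a reacting atom and not on it.

Now the step itself, written for one member as `NC(=O)C[C@H:8]([OH:1])[CH3:3]>>NC(=O)C[C-:8]=[OH+:1].[CH4:3]`. C3-C8 breaks. C8-H8 breaks. C3-H8 forms, and methane leaves. The three reacting atoms make a ring of three. What stays behind is drawn with a double bond between C8 and O1, a negative charge on C8 and a positive charge on O1.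

What would one guess without numbers? The forecaster reasoned that C8 would want electron density as its bonds go. It thought the carbonyl carbon on the methylene would pull density away from C8. It reasoned that the amide oxygen could reach C8 only through a tight contact. For the formamide, the forecaster pictured the formyl oxygen at the right distance to fold back over C8. It also expected the hydrogen on nitrogen to steady the positive character on O1, but that was a mistake: such a hydrogen is itself partly positive and steadies negative charge instead. The two reactants were expected to be alike, and the difference should arise at the transition state. The formamidomethyl member should then need the smaller climb.

I need energies, and the convention comes with them: unless something else is named, an energy here is an electronic energy at ωB97M-V/def2-TZVP on geometries from B3LYP-D3(BJ)/def2-SVP in the gas phase, and a barrier is counted from the minimum at the reactant end of the path. For the two climbs the calculation gives that the barrier in electronic energy above the minimum at the reactant end of the path at ωB97M-V/def2-TZVP//B3LYP-D3(BJ)/def2-SVP in the gas phase of the carbamoylmethyl member and that of the formamidomethyl member lie 0.7 kcal/mol apart, which counts as about the same. On the forecast: the blind forecast that the formamidomethyl member would have the lower barrier does not hold: the barrier in electronic energy above the minimum at the reactant end of the path at ωB97M-V/def2-TZVP//B3LYP-D3(BJ)/def2-SVP in the gas phase for the formamidomethyl member, 89.1 kcal/mol, and that for the carbamoylmethyl member, 89.8 kcal/mol, are about the same.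

Next I look at the saddle points, and bond orders are Wiberg bond orders in the IAO basis, at B3LYP-D3(BJ)/def2-SVP. On its place along the path, the transition state is early in both members. Going through C3-C8, C8-H8 and C3-H8, the calculation finds that the two members are about the same in the mean share of their change in bond order that the three forming and breaking bonds have made, the share of its change in bond order that C3-H8 has made, the share of its change in bond order that C8-H8 has made, the share of its change in bond order that C3-C8 has made and the synchronicity, all at the transition state.

Where does the step end? By the calculation, the reaction energy in electronic energy between the minima at the two ends of the path at ωB97M-V/def2-TZVP//B3LYP-D3(BJ)/def2-SVP in the gas phase for the formamidomethyl member, 59.2 kcal/mol, is lower than that for the carbamoylmethyl member, 63.5 kcal/mol.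

I also want the climbs at the level of the geometries. There the calculation gives a barrier of 85.7 kcal/mol in electronic energy above the minimum at the reactant end of the path at B3LYP-D3(BJ)/def2-SVP in the gas phase for the carbamoylmethyl member. Beside it the calculation gives a barrier of 83.9 kcal/mol in electronic energy above the minimum at the reactant end of the path at B3LYP-D3(BJ)/def2-SVP in the gas phase for the formamidomethyl member.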